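`C[Se@@:3](=[O:1])[C:7](C)(C)[CH2:6]CC(F)F>>C[Se:3][OH:1].C[C:7](C)=[CH:6]CC(F)F`

`C[Se@:3](=[O:1])[C:7](C)(C)[CH2:6]Cc1ccco1>>C[Se:3][OH:1].C[C:7](C)=[CH:6]Cc1ccco1`

Each of the two reactions drawn here, read from left to right, is a selenoxide syn elimination.

The difluoromethyl member and the 2-furyl member differ in one group, which gives each its name. Each reactant is a selenoxide: Se3 carries a methyl group, a double bond to O1 and a bond to C7. C7 bears two methyl groups and is bonded to C6, a methylene carbon that holds H6. The same bonds change in both members: H6-O1 forms, H6-C6 and C7-Se3 break, and C6-C7 rises to a double bond. The changed group is bonded to neither C6 nor C7. It sits on the unlabelled methylene carbon beyond C6, one carbon removed from the reacting atoms. The difluoromethyl group is one carbon holding two fluorine atoms and a hydrogen. The 2-furyl group is a five-membered ring with one oxygen atom, joined through the ring carbon next to that oxygen. Each reaction gives two molecules. One is the same for both members: Se3 retains its methyl group and is singly bonded to O1, which now bears the former H6. The other is an alkene that holds the two methyl groups on C7 and the changed group's methylene on C6.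

No structure is optimised anew for either level: the geometries are those of B3LYP-D3(BJ)/def2-SVP; electronic energy and the gas phase apply to every barrier here; at 1.0 kcal/mol or less a gap counts as too close to call; either member's barrier starts from the reactant at its lowest located minimum.

The difluoromethyl member comes to a barrier of 17.1 kcal/mol at B3LYP-D3(BJ)/def2-SVP, the 2-furyl member to one of 18.0 kcal/mol, a gap of 0.9 kcal/mol: too close to call.

For the difluoromethyl member the barrier at ωB97M-V/def2-TZVP is 23.7 kcal/mol, for the 2-furyl member it is 25.4 kcal/mol, a gap of 1.7 kcal/mol with the difluoromethyl member as the lower.

The barriers move by +6.6 kcal/mol for the difluoromethyl member and by +7.4 kcal/mol for the 2-furyl member between B3LYP-D3(BJ)/def2-SVP and ωB97M-V/def2-TZVP; the 2-furyl member's barrier less the difluoromethyl member's makes a gap of +0.9 kcal/mol before the change and of +1.7 kcal/mol after, a move of 0.8 kcal/mol.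

With 76 pairs of 74 reactions of this class counted, the sizes of the moves have these medians: 7.8 kcal/mol for a barrier, 0.9 kcal/mol for a gap; for eight of ten gaps the move is 1.8 kcal/mol or less; taken over the 50 pairs whose gap is called at B3LYP-D3(BJ)/def2-SVP: the same order at ωB97M-V/def2-TZVP in 39, the other order in none, too close to call in 11; the class's count takes in this pair too.

Where a further pair of the class comes in, what the gap is at B3LYP-D3(BJ)/def2-SVP serves as the estimate at ωB97M-V/def2-TZVP, and eight of ten stay within 1.8 kcal/mol of that; a single barrier is another matter: its median move, 7.8 kcal/mol, is at least twice the gap's, 0.9 kcal/mol; none of these numbers says how accurate either level is.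

For this pair the gap's move is 0.8 kcal/mol: within the 1.8 kcal/mol that covers eight cases of ten; and an order that cannot be called at B3LYP-D3(BJ)/def2-SVP is called at ωB97M-V/def2-TZVP: the lower barrier is the difluoromethyl member's.

How often such an estimate holds was counted on some computed cases of the class; for further cases it may hold less often.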